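`O=[S:1]1(=O)[CH2:3][CH:5]=[CH:7][C:8](c2cccnc2)=[CH:9][CH2:6]1`

C3-S1 and C6-S1 are the bonds that have to break in `O=[S:1]1(=O)[CH2:3][CH:5]=[CH:7][C:8](c2cccnc2)=[CH:9][CH2:6]1>>O=[S:1]=O.c1cncc(/[C:8](=[CH:7]/[CH:5]=[CH2:3])[CH:9]=[CH2:6])c1`. As drawn, from left to right, this step is a cheletropic loss of sulfur dioxide from a 2,7-dihydrothiepine 1,1-dioxide to a hexa-1,3,5-triene whose middle double bond is cis along the chain. C3-C5, C7-C8 and C9-C6 each rise to a double bond. C5-C7 and C8-C9 each drop to a single bond. The reactant `O=[S:1]1(=O)[CH2:3][CH:5]=[CH:7][C:8](c2cccnc2)=[CH:9][CH2:6]1` is built on a seven-membered ring with a pyridine ring as its substituent. S1 carries two oxo oxygen atoms and is bonded to C3 and to C6. C3 and C6 are methylene carbons, each with two hydrogens. From C3 the ring runs to C5 and C7, joined by a double bond, then to C8 and C9, joined by a second double bond, and C9 is bonded to C6. C5, C7 and C9 each bear one hydrogen. C8 bears no hydrogen; its substituent is the pyridine ring, attached through a ring carbon that stands one carbon away from the ring nitrogen. The product side holds two molecules. `O=[S:1]=O` is sulfur dioxide, S1 with two oxygen atoms and no carbon partner. The triene `[CH2:3]=[CH:5]/[CH:7]=[C:8](\[CH:9]=[CH2:6])c1cccnc1` is an open chain of six carbon atoms, in the order C3, C5, C7, C8, C9, C6, with C3 and C6 as its two terminal carbons. As drawn, C8 carries the pyridine ring and the vinyl group of C9 and C6, and C7 carries the vinyl group of C5 and C3. The two levels differ in how the energy is computed, not in the structures: the geometries are those of B3LYP-D3(BJ)/def2-SVP; a reaction energy is the difference between the separate, relaxed molecules of the two sides; all energies are electronic energies in the gas phase. From B3LYP-D3(BJ)/def2-SVP to B3LYP-D3(BJ)/def2-TZVP this step's reaction energy goes from 13.5 kcal/mol to 17.0 kcal/mol: the reaction energy shifts by +3.5 kcal/mol. Among the 137 steps counted for this class, the shift has its median at +3.2 kcal/mol; +1.7 kcal/mol to +3.9 kcal/mol holds eight of ten; this step, one of those counted, lies inside that span. As to a further step of the class, add 3.2 kcal/mol to the value at B3LYP-D3(BJ)/def2-SVP, and the result estimates that step's reaction energy at B3LYP-D3(BJ)/def2-TZVP, give or take 1.5 kcal/mol, as far as that span reaches from the median; what the margin covers is the shift's spread among the counted steps, not the error of either level. For this step the rule yields 13.5 kcal/mol plus 3.2 kcal/mol, that is 16.7 kcal/mol; the calculation at B3LYP-D3(BJ)/def2-TZVP has 17.0 kcal/mol; the two values lie 0.3 kcal/mol apart, inside the margin.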